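Study note on this step, forecast first. What the forecaster could see: the two structures, the bonds that change, the level and the medium. What it could not see: any number of the calculation.

The reaction as drawn: `O[C:6](O)=[O:8].C=[C:9](C)[NH:2]N>>C=[C:9](C)[O:8][C:6](O)(O)[NH:2]N`. Partner A is `[O:8]=[C:6](O)O`, which bears C6 and O8, and partner B is `C=[C:9](C)[NH:2]N`, which bears N2 and C9. In partner A, C6 carries two hydroxyl groups and the double bond to O8. In partner B, C9 carries a methylene end and a methyl group, and N2 carries a further nitrogen. Reading across the arrow, N2-C6 forms, C9-O8 forms, N2-C9 breaks, and C6-O8 drops to a single bond. The reacting atoms C9, N2, C6 and O8 form a ring of four atoms at the transition state.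

The forecaster reasoned that a ring of four atoms closing between closed-shell partners would be costly. It thought the orbitals could not line up well for all three bond changes at once. The lone pair on N2 should be partly delocalised into the carbon-carbon double bond, and the two hydroxyl groups on C6 should deactivate its carbonyl. The forecaster judged that the step would be distinctly endothermic because the carbonyl would be lost to a tetrahedral C6. That should push the transition state toward the product side and raise the barrier further. A late transition state was therefore expected. The forecaster inferred a figure for the barrier from all this. The forming bonds should be fairly short at such a point. N2-C6 was expected to be the more advanced contact, and C9-O8 should lag a little behind it. The forecaster guessed a length for each.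

Now the calculation, with one convention to fix: unless something else is named, an energy here is an electronic energy at M06-2X/def2-TZVP on geometries from B3LYP-D3(BJ)/def2-SVP in the gas phase, and a barrier is counted from the separated molecules. The height of the climb comes next. Keeping the structures of the saddle point and of the minima on both sides as B3LYP-D3(BJ)/def2-SVP gave them, the barrier in electronic energy above the separated molecules in the gas phase is 59.3 kcal/mol at B3LYP-D3(BJ)/def2-SVP, 59.5 kcal/mol at ωB97M-V/def2-TZVP and 61.5 kcal/mol at M06-2X/def2-TZVP. The blind forecast of 50.0 kcal/mol for the barrier in electronic energy above the separated molecules at M06-2X/def2-TZVP//B3LYP-D3(BJ)/def2-SVP in the gas phase lies 11.5 kcal/mol under the calculated value.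

Where does the cost go? Partner A pays an electronic distortion energy of partner A of 55.6 kcal/mol at B3LYP-D3(BJ)/def2-SVP in the gas phase. Partner B pays an electronic distortion energy of partner B of 45.3 kcal/mol at B3LYP-D3(BJ)/def2-SVP in the gas phase. Set beside these comes an electronic interaction energy of -41.5 kcal/mol between the two distorted partners at the transition state at B3LYP-D3(BJ)/def2-SVP in the gas phase.

The saddle point has a single imaginary frequency of 624i cm-1. The path runs in one stage.

Geometry now, starting from the bond between N2 and C6. The optimised structure has N2-C6 measuring 1.52 Å at the transition state. The forecast of 1.75 Å for N2-C6 is 0.23 Å longer than the calculated value. The end of that bond's journey is N2-C6 measuring 1.43 Å at the product end of the path.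

On the oxygen side, the computed geometry has C9-O8 measuring 1.74 Å at the transition state. The forecast of 1.95 Å for C9-O8 is 0.21 Å longer than the calculated value. Its end point is C9-O8 measuring 1.38 Å at the product end of the path.

The bond that breaks shows N2-C9 measuring 1.38 Å at the reactant end of the path and N2-C9 measuring 1.71 Å at the transition state.

Then the electrons. Bond orders are Wiberg bond orders in the IAO basis and charges are IAO charges, at B3LYP-D3(BJ)/def2-SVP. On the orbital side, the gap from the HOMO of partner B to the LUMO of partner A at B3LYP-D3(BJ)/def2-SVP, 6.4 eV, is smaller than the gap from the HOMO of partner A to the LUMO of partner B at B3LYP-D3(BJ)/def2-SVP, 9.2 eV. Partner B has given up 0.25 e of charge at the transition state, and partner A has taken up 0.25 e of charge at the transition state.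

How far has each bond come? The structure carries N2-C6 with a bond order of 0.82 at the transition state, C9-O8 with a bond order of 0.52 and N2-C9 with a bond order of 0.64. For the carbonyl there is C6-O8 with a bond order of 1.09. N2-C6 stands at 82% of its change in bond order, and C9-O8 stands at 52% of its change in bond order. N2-C9 stands at 46% of its change in bond order. On average the three forming and breaking bonds stand at 60% of their change in bond order. The blind forecast that the transition state would be late holds: this is a late transition state.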